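The bonds to be made and broken carry their atom labels in this drawing: `O=[C:9]=[CH:6]Cl.FC(F)C[CH:8]=[O:4]>>O=[C:9]1[C@H:6](Cl)[C@H:8](CC(F)F)[O:4]1`. The step drawn here, read from left to right, is a [2+2] cycloaddition of a ketene with a carbonyl compound to a beta-lactone. C6-C8 is a new bond joining the two carbons named, and C9-O4 is a new bond joining the central ketene carbon to the aldehyde oxygen. The C6-C9 double bond drops to a single bond, and the C8-O4 double bond drops to a single bond. The molecule on the left is chloroketene, `O=[C:9]=[CH:6]Cl`: C9 is the middle carbon of its chain, double-bonded to a terminal oxygen on one side and to C6 on the other, and C6 carries one chlorine and one hydrogen. Its partner is an aldehyde, `[O:4]=[CH:8]CC(F)F`: C8 is the carbonyl carbon, double-bonded to O4, and it carries one hydrogen and a methylene group, which leads on to a carbon with two fluorines and one hydrogen. The product, `O=[C:9]1[O:4][C@@H:8](CC(F)F)[C@H:6]1Cl`, is one molecule with a four-membered ring of three carbons and one oxygen. In that ring C9 is the carbonyl carbon, bonded to C6 and O4. The drawing gives C6 and C8 each a defined configuration. The comparison is of electronic energies in the gas phase; both levels are run on one set of geometries, from B3LYP-D3(BJ)/def2-SVP; each reaction energy is taken between the separate, relaxed molecules of the two sides. At B3LYP-D3(BJ)/def2-SVP this step's reaction energy is -38.9 kcal/mol; at B3LYP-D3(BJ)/def2-TZVP it is -32.8 kcal/mol: the reaction energy shifts by +6.1 kcal/mol. Within the class, over 383 counted steps, the shift has its median at +6.3 kcal/mol; +5.4 kcal/mol to +7.4 kcal/mol holds eight of ten; this step, one of those counted, lies inside that span. With a further step of this class in hand, add 6.3 kcal/mol to its reaction energy at B3LYP-D3(BJ)/def2-SVP to estimate the one at B3LYP-D3(BJ)/def2-TZVP; 1.1 kcal/mol is the margin (how far that span reaches from its median); it is the shift's spread that the margin measures: how near either level comes to the true value is another matter. On this step: -38.9 kcal/mol plus 6.3 kcal/mol gives -32.6 kcal/mol; at B3LYP-D3(BJ)/def2-TZVP the calculation gives -32.8 kcal/mol, 0.2 kcal/mol away, inside the margin.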